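`O=[N+]([O-])c1cccc(/[CH:4]=[CH:8]/[CH2:7][S:2][C:6]#[N:3])c1`

N3-C4 is the bond to be made and S2-C7 the bond to be broken in `O=[N+]([O-])c1cccc(/[CH:4]=[CH:8]/[CH2:7][S:2][C:6]#[N:3])c1>>O=[N+]([O-])c1cccc([C@@H:4]([N:3]=[C:6]=[S:2])[CH:8]=[CH2:7])c1`. In the reactant, S2 links the methylene carbon C7 to the cyano carbon C6, and C6 carries N3 through a triple bond; at the other end of the chain, C4 stands on the benzene ring and is doubly bonded to C8. The nitro group stands meta to this chain, and its bonds are drawn alike on both sides. Other bonds change as drawn as well. C6-S2 rises to a double bond, N3-C6 drops to a double bond, C8-C4 drops to a single bond and C7-C8 rises to a double bond. In the product, C4 carries a hydrogen, the benzene ring, N3 and the vinyl group made of C8 and C7, while S2 is terminal on C6. As drawn, from left to right, this step is a [3,3]-sigmatropic rearrangement of an allylic cyanate or thiocyanate to an isocyanate or isothiocyanate. At the saddle point of this step, the reacting atoms N3, C6, S2, C7, C8 and C4 form a ring of six atoms. That saddle point and the minima on both sides were optimised at B3LYP-D3(BJ)/def2-SVP; every other level here is a single point on those geometries. How high is the barrier to this saddle point, and what energy separates reactant from product? How far do these numbers differ from one level to the next? The level is B3LYP-D3(BJ)/def2-SVP in the gas phase and the energies are given in electronic energy, unless something else is named; a barrier is counted from the reactant at its lowest located minimum. The reactant faces a barrier of 18.5 kcal/mol at B3LYP-D3(BJ)/def2-SVP in the gas phase, in electronic energy, above the reactant at its lowest located minimum. Passage to the product carries a -6.2 kcal/mol reaction energy at B3LYP-D3(BJ)/def2-SVP in the gas phase, in electronic energy, between the reactant and the product, each at its lowest located minimum. Three single points remain. The first of these gives a barrier of 23.2 kcal/mol at PBE0-D3(BJ)/def2-TZVP//B3LYP-D3(BJ)/def2-SVP in the gas phase, in electronic energy, above the reactant at its lowest located minimum. Going from B3LYP-D3(BJ)/def2-SVP to PBE0-D3(BJ)/def2-TZVP//B3LYP-D3(BJ)/def2-SVP, in electronic energy in the gas phase, raises the barrier, counted from the reactant at its lowest located minimum, by 4.7 kcal/mol. For the step from end to end, the same single point returns a -2.6 kcal/mol reaction energy at PBE0-D3(BJ)/def2-TZVP//B3LYP-D3(BJ)/def2-SVP in the gas phase, in electronic energy, between the reactant and the product, each at its lowest located minimum. The second assigns the step a barrier of 26.8 kcal/mol at M06-2X/def2-TZVP//B3LYP-D3(BJ)/def2-SVP in the gas phase, in electronic energy, above the reactant at its lowest located minimum. Going from B3LYP-D3(BJ)/def2-SVP to M06-2X/def2-TZVP//B3LYP-D3(BJ)/def2-SVP, in electronic energy in the gas phase, raises the barrier, counted from the reactant at its lowest located minimum, by 8.3 kcal/mol. Its energy for the step from end to end is a -1.2 kcal/mol reaction energy at M06-2X/def2-TZVP//B3LYP-D3(BJ)/def2-SVP in the gas phase, in electronic energy, between the reactant and the product, each at its lowest located minimum. The last level in the series yields a barrier of 25.8 kcal/mol at ωB97X-D/6-311+G(d,p)//B3LYP-D3(BJ)/def2-SVP in the gas phase, in electronic energy, above the reactant at its lowest located minimum. Going from B3LYP-D3(BJ)/def2-SVP to ωB97X-D/6-311+G(d,p)//B3LYP-D3(BJ)/def2-SVP, in electronic energy in the gas phase, raises the barrier, counted from the reactant at its lowest located minimum, by 7.3 kcal/mol. The series closes with a -3.5 kcal/mol reaction energy at ωB97X-D/6-311+G(d,p)//B3LYP-D3(BJ)/def2-SVP in the gas phase, in electronic energy, between the reactant and the product, each at its lowest located minimum.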